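The ring of atoms in which the bonds change is to be read from the reaction as drawn: `C[N-:5][N+:4]#[C:8]c1ccc(F)cc1.C=[C:3]=[CH2:9]>>C=[C:3]1[C:8](c2ccc(F)cc2)=[N:4][N:5](C)[CH2:9]1`. As drawn, from left to right, this step is a 1,3-dipolar cycloaddition of a nitrile imine to an alkene. At the saddle point the reacting atoms C8, N4, N5, C9 and C3 form a ring of five atoms. Three of these atoms come from `C[N-:5][N+:4]#[C:8]c1ccc(F)cc1` and two from `C=[C:3]=[CH2:9]`. In `C[N-:5][N+:4]#[C:8]c1ccc(F)cc1` a chain of three atoms runs from N5 through N4 to C8. N5 carries a methyl group and the formal negative charge. N4 carries the formal positive charge and is joined to C8 by a triple bond. C8 carries a phenyl ring with fluorine para to the point of attachment. The partner `C=[C:3]=[CH2:9]` is allene, three carbons joined by two double bonds. C3 is its central carbon and C9 is one methylene end; the other methylene end bears no label and has its double bond to C3 on both sides of the arrow. Two bonds form: C8-C3 joins the carbon end of the chain to the central carbon of allene, and N5-C9 joins the methylated nitrogen to the labelled methylene end. C3-C9 drops to a single bond. C8-N4, a triple bond in the reactant, is a double bond in the product. N5-N4 is drawn as a single bond on both sides of the arrow. What is new in `C=[C:3]1[CH2:9][N:5](C)[N:4]=[C:8]1c1ccc(F)cc1` is a five-membered ring that holds no formal charge: C3 bears an exocyclic methylene group, C8 bears the fluorophenyl ring and a double bond to N4, N5 bears its methyl group, and C9 is a ring methylene.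

B3LYP-D3(BJ)/def2-SVP, gas phase, for energies, geometries and harmonic frequencies alike; in this class two molecules meet at the saddle point, and both barriers count from the separated molecules. Zero-point energy is what a molecule's vibrations keep at absolute zero; a barrier takes in its change from starting point to saddle point. 5.5 kcal/mol in electronic energy, 6.9 kcal/mol with zero-point energy: a correction of +1.4 kcal/mol. 176 reactions counted for the class: a median correction of +1.4 kcal/mol, four in five between +0.8 kcal/mol and +1.6 kcal/mol. Among these reactions a correction of +1.4 kcal/mol brought the electronic barrier to the one with zero-point energy, within a margin of 0.6 kcal/mol, in at least four cases in five. Here: 6.9 kcal/mol by the sum, 6.9 kcal/mol by the calculation: 0.0 kcal/mol apart, inside the margin.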